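What happens in `CC[C:7]#[N+:9][N-:3]C.CCC[C:5]#[N:4]>>CCC[c:5]1[n:3](C)[n:9][c:7](CC)[n:4]1`, and how high is its barrier?

Start with the groups on the reacting atoms. In the left-hand molecule an ethyl group sits on C7 and a methyl group on N3. In the right-hand molecule a propyl group sits on C5, and N4 bears no group.

As drawn, from left to right, this step is a 1,3-dipolar cycloaddition of a nitrile imine to a nitrile.

The nitrile imine is a chain of three atoms: C7 is triply bonded to N9 as drawn, N9 is joined to N3, N9 carries a formal positive charge and N3 a formal negative charge. The nitrile has C5 triply bonded to N4. Two bonds form, one at each end of that chain. C7-N4 joins the carbon end of the chain to the nitrogen of the nitrile, and N3-C5 joins the nitrogen end of the chain to the carbon of the nitrile. What is new in the product is the ring through C5, N3, N9, C7 and N4, and that ring carries no formal charge. C7-N9 and N4-C5, triple as drawn in the reactants, are ring bonds there.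

In this class two molecules meet at the saddle point; level, geometries and harmonic frequencies: B3LYP-D3(BJ)/def2-SVP; ideal gases, 298.15 K, 1 atm each; barriers count from the separated molecules. A free energy of activation holds more than the electronic barrier: the changes in zero-point energy and thermal enthalpy, and the entropy change times minus the temperature. In electronic energy the barrier is 3.7 kcal/mol, in free energy 17.0 kcal/mol: this step's correction comes to +13.3 kcal/mol. Taken alone the entropy term amounts to +12.9 kcal/mol; joining two freely moving molecules into one unit at the saddle point trades translation and rotation for vibration. +13.2 kcal/mol is the median correction over 39 of the class's steps, and +12.2 kcal/mol to +14.0 kcal/mol holds four in five of them; the step told here lies inside that range. An estimate for a further step of the class: its electronic barrier and 13.2 kcal/mol on top, give or take 1.0 kcal/mol; at least four counted steps in five bear that out. Applied here the rule yields 16.9 kcal/mol, the calculation 17.0 kcal/mol; that leaves 0.1 kcal/mol, which is inside the margin.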